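Question: for the addition of `[CH2-:5]/[N+:8](C)=[CH:4]\C#N` to `[CH2:1]=[CH:9]C(=O)N(C)C` that closes the ring of `CN(C)C(=O)[C@@H]1CCN(C)[C@@H]1C#N`, how high is the barrier, how long are the two new bonds at the saddle point, and where on the path does that point lie?

On seeing the structures, the forecaster thought of a cycloaddition in which both new carbon-carbon bonds would form in a single event. The forecaster reasoned that C5 bears no substituent and would carry the bulk of the negative charge of its molecule, but was probably mistaken about the charge, which should lie mainly on C4 and its cyano group. From its doubtful premise it reasoned that C5 should be the most nucleophilic carbon present. The forecaster judged that the dimethylamide carbonyl would polarise the double bond of the other molecule, so that C1 should be its electrophilic end. From this the forecaster expected the C5-C1 contact to be the shorter of the two at the saddle point. The forecaster thought that C4 and C9 would both be poorer in electrons than their partners (a mistake for C9, since the amide makes C1 the electron-poor end, and probably for C4 too) and more encumbered, so that their separation should be long. For the barrier, the forecaster argued that the cyano group would lower the energy of its molecule and damp its reactivity. The forecaster assumed as well that a tertiary amide would be a weaker acceptor than an ester or a nitrile, so that the pairing should be none too fast. With both contacts still long, the forecaster expected a saddle point that lies early on the path.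

Now the answer from the calculation, beginning with names: partner A is `[CH2-:5]/[N+:8](C)=[CH:4]\C#N`, which bears C4, C5 and N8, and partner B is `[CH2:1]=[CH:9]C(=O)N(C)C`, which bears C1 and C9. As drawn, C4-C9 forms and C5-C1 forms, and a five-membered ring with one nitrogen results. The transition state treated has the exo shape, with the amide carbonyl s-cis to the reacting double bond beside it, and the path runs in one stage.

The geometry comes next. The optimised saddle point has C4-C9 at 2.79 Å at the transition state. On that distance, the forecast of 2.65 Å for C4-C9 came out 0.14 Å too short, which counts as a hit. The second contact appears as C5-C1 at 2.21 Å. The forecast of 2.15 Å for C5-C1 came out 0.06 Å too short, which counts as a hit. For scale, the ring at the far end shows C4-C9 at 1.56 Å at the product end of the path and C5-C1 at 1.54 Å.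

How far have the bonds come at that point? A convention is needed here: by bond order is meant the Wiberg bond order in the IAO basis, by charge the IAO charge, at B3LYP-D3(BJ)/def2-SVP. Counted in this way, C4-C9 has covered 17% of the way to its product bond order at the transition state, and C5-C1 has covered 33% of the way to its product bond order. Between the two molecules, partner A has given up 0.09 e of charge at the transition state. The average is the measure of position: the two forming bonds have made 25% of their change in bond order on average at the transition state. As to the place of the saddle point on the path, the blind forecast that the transition state would be early holds: the saddle point is early.

The energies remain, and they too need a convention: barriers are counted from the complex of the two partners; unless something else is named they are given in free energy (low modes after Grimme, 1 atm), in the gas phase, at ωB97M-V/def2-TZVP//B3LYP-D3(BJ)/def2-SVP. Ring closure is computed with a reaction energy in free energy (low modes after Grimme, 1 atm) between the minima at the two ends of the path at ωB97M-V/def2-TZVP//B3LYP-D3(BJ)/def2-SVP in the gas phase that comes to -45.0 kcal/mol. The climb to the saddle point is found as a barrier of 10.9 kcal/mol in free energy (low modes after Grimme, 1 atm) above the complex of the two partners at ωB97M-V/def2-TZVP//B3LYP-D3(BJ)/def2-SVP in the gas phase. Regarding this height, the blind forecast of 13.0 kcal/mol for the barrier in free energy (low modes after Grimme, 1 atm) above the complex of the two partners at ωB97M-V/def2-TZVP//B3LYP-D3(BJ)/def2-SVP in the gas phase came out 2.1 kcal/mol too high.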